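`[Cl:5][C:6][Cl:8].Fc1c(F)c(F)c([C:3]#[C:1]c2ccccc2)c(F)c1F`

Draw the two alkynes side by side and the difference sits in one place. C1 carries a plain phenyl ring in both members. C3 carries the group that varies: pentafluorophenyl in `Fc1c(F)c(F)c([C:3]#[C:1]c2ccccc2)c(F)c1F` and 3-nitrophenyl in `O=[N+]([O-])c1cccc([C:3]#[C:1]c2ccccc2)c1`. The change stands directly on an atom that gains a bond, and the rest of the two molecules is identical. In the pentafluorophenyl member all five free ring positions carry fluorine, including the two that flank the ring carbon bonded to C3. In the 3-nitrophenyl member the ring holds a single nitro group, meta to that same ring carbon.

The partner is the same in both reactions: `[Cl:5][C:6][Cl:8]`, whose carbon C6 bears the chlorines Cl5 and Cl8. Two bonds form in the step, C6-C3 and C6-C1, and C3-C1 goes from the triple bond of the alkyne to the double bond of the product. The products are `Fc1c(F)c(F)c(C2=C(c3ccccc3)C2(Cl)Cl)c(F)c1F` and `O=[N+]([O-])c1cccc(C2=C(c3ccccc3)C2(Cl)Cl)c1`, each holding a three-membered ring.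

The forecaster reasoned that the carbene acts as the electron acceptor, and that the barrier should hang mainly on how electron-rich the triple bond is. The forecaster judged that a meta nitro group should pull on the alkyne through the bonds alone. The forecaster argued that five fluorines would drain the whole ring, and that the two beside C3 would act right at the bond under attack. The forecaster expected the perfluorinated ring to deplete the triple bond the stronger of the two. It should then leave the 3-nitrophenyl alkyne as the better partner for the carbene, and that alkyne was expected to have the lower barrier. It thought aryl groups should shift a carbene addition only slightly, and it guessed a figure for the gap.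

The level is ωB97M-V/def2-TZVP//B3LYP-D3(BJ)/def2-SVP in the gas phase and the energies are given in electronic energy, unless something else is named; a barrier is counted from the separated molecules. As to the ranking of the two alkynes, the blind forecast that the 3-nitrophenyl member would have the lower barrier holds: the barrier in electronic energy above the separated molecules at ωB97M-V/def2-TZVP//B3LYP-D3(BJ)/def2-SVP in the gas phase for the pentafluorophenyl member, -0.4 kcal/mol, is higher than that for the 3-nitrophenyl member, -1.7 kcal/mol. In the calculation, the barrier in electronic energy above the separated molecules at ωB97M-V/def2-TZVP//B3LYP-D3(BJ)/def2-SVP in the gas phase of the 3-nitrophenyl member lies 1.3 kcal/mol below that of the pentafluorophenyl member. The blind forecast of 1.2 kcal/mol for the gap by which the 3-nitrophenyl member would lie below the other, both barriers taken in electronic energy above the separated molecules at ωB97M-V/def2-TZVP//B3LYP-D3(BJ)/def2-SVP in the gas phase, came out 0.1 kcal/mol too small, which counts as a hit.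

Next comes the transition state of each member. The changed group stands on C3. The bonds to ask about are C6-C3, then C6-C1, the two new bonds at the carbene carbon. How far has each one come in each member, and how evenly do they change? The bond orders are of Wiberg's kind, in the IAO basis, at B3LYP-D3(BJ)/def2-SVP. The two members are about the same in the mean share of their change in bond order that the two forming bonds have made, the share of its change in bond order that C6-C3 has made, the share of its change in bond order that C6-C1 has made and the synchronicity, all at the transition state. As for the place of the saddle point along the path, the transition state is early in both members.

Then the far end of the step, with the ring closed in both members. For that end point, the reaction energy in electronic energy between the separate, relaxed molecules of the two sides at ωB97M-V/def2-TZVP//B3LYP-D3(BJ)/def2-SVP in the gas phase for the pentafluorophenyl member, -69.9 kcal/mol, and that for the 3-nitrophenyl member, -70.5 kcal/mol, are about the same. A last look goes to the two barriers at the level of the geometries: the barrier in electronic energy above the separated molecules at B3LYP-D3(BJ)/def2-SVP in the gas phase for the pentafluorophenyl member, -5.3 kcal/mol, and that for the 3-nitrophenyl member, -6.3 kcal/mol, are about the same.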